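Two structures meet in this step. In `CCC(=O)/[C:1](C)=[S+:5]/[O-:2]`, C1 carries a methyl group and a carbonyl group that bears an ethyl group, and C1 is doubly bonded to S5. S5 bears the positive formal charge, and O2, attached to S5, bears the negative one. The carbonyl carbon is bonded directly to C1, and so is the methyl carbon. In `CS[CH:4]=[CH2:3]`, C4 carries the methylthio group through its sulfur, and C3 is a methylene end; a double bond joins C3 and C4. The product drawn is `CCC(=O)[C@:1]1(C)[S:5][O:2][C@@H:4](SC)[CH2:3]1`, a five-membered ring that holds sulfur and oxygen side by side and carries no formal charges. In that ring C3 stands between the two substituted carbons, C1 and C4, and S5 is bonded to both C1 and O2. The methylthio group ends up on C4, the ring carbon bonded to O2.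

The step drawn here, read from left to right, is a 1,3-dipolar cycloaddition of a sulfine (a thiocarbonyl oxide) to an alkene. This sulfine has two forms, and this step starts from the one with the larger group on carbon across from the oxygen; its barrier and reaction energy count from that form alone.

Read across the arrow, C1-C3 forms and O2-C4 forms, and these are the two new bonds. C1-S5 drops to a single bond, and C3-C4 drops to a single bond. What the drawing leaves open is how high the climb is, where along the path the transition state lies, and whether the two new bonds change together.

Here the level is B3LYP-D3(BJ)/def2-SVP in the gas phase, energies are told in electronic energy and a barrier is measured from the complex of the two partners, save where something else is named. The path computed for this step runs through the exo saddle point. Bond orders are Wiberg bond orders in the IAO basis. The pairs to watch along the path are C1 with C3 and O2 with C4. 1% into the stretch of the path in which the bonds change, the electronic energy at B3LYP-D3(BJ)/def2-SVP in the gas phase stands at 8.4 kcal/mol above the complex of the two partners; C1-C3 is 2.66 Å long (bond order 0.06), O2-C4 is 2.76 Å long (0.04).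

Where does the transition state lie? The transition state lies at 41% of the stretch of the path in which the bonds change. How high is that saddle point? The climb comes out as a barrier of 17.6 kcal/mol above the complex of the two partners, in electronic energy at B3LYP-D3(BJ)/def2-SVP in the gas phase. Beside that figure stands a barrier of 24.1 kcal/mol above the complex of the two partners, in electronic energy at ωB97M-V/def2-TZVP//B3LYP-D3(BJ)/def2-SVP in the gas phase.

Do C1-C3 and O2-C4 change together or one after the other? Along the path O2-C4 lags behind C1-C3. C1-C3 reaches half of its change at 42% of the stretch of the path in which the bonds change, and O2-C4 reaches half of its change at 64% of that stretch. Along the path the bonds change in one stage.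

The same pairs, C1 with C3 and O2 with C4, are the ones to read again. 77% into the stretch of the path in which the bonds change, the electronic energy at B3LYP-D3(BJ)/def2-SVP in the gas phase stands at 0.1 kcal/mol above the complex of the two partners; C1-C3 is 1.61 Å long (bond order 0.91), O2-C4 is 1.97 Å long (0.61). From the point at 77% of that stretch the energy has 28.2 kcal/mol yet to fall to the minimum at the product end of the path. For the whole step, the calculation gives a reaction energy that comes to -28.1 kcal/mol between the minima at the two ends of the path, in electronic energy at B3LYP-D3(BJ)/def2-SVP in the gas phase.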